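`FC(F)(F)[C:1]1=[CH:9][C@H:4]2O[C@@H:6]1[CH:7]=[CH:8]2`

Notes to self, straight off the drawing: a trifluoromethyl group sits on C1, a hydrogen sits on C9, and C4 and C6 each carry a hydrogen and share the bridging oxygen. The step as drawn: `FC(F)(F)[C:1]1=[CH:9][C@H:4]2O[C@@H:6]1[CH:7]=[CH:8]2>>FC(F)(F)[C:1]#[CH:9].o1[cH:4][cH:8][cH:7][cH:6]1`. As drawn, from left to right, this step is a retro-Diels-Alder loss of an alkyne from a 7-oxanorbornadiene to a furan. The reactant is one bicyclic molecule with C4 and C6 as its ring-junction carbons. Three bridges link those two carbons: the oxygen, the two-carbon unit C1-C9 and the two-carbon unit C8-C7, each of these carbon units with a double bond in it. The product side has two separate molecules, a terminal alkyne bearing the trifluoromethyl group, and furan. Furan is a five-membered ring with one oxygen and four carbons. C4-C9 breaks and C6-C1 breaks, in the same step, and these two cuts part the alkyne unit from the furan unit. On the product side, no pair of atoms is joined that was unjoined in the reactant. C1-C9 is drawn double in the reactant and triple in the alkyne. C4-C8 and C7-C6 are drawn single in the reactant, and each rises to a double bond in the drawn furan. C8-C7 drops to a single bond. The level is B3LYP-D3(BJ)/def2-SVP in the gas phase, for geometries and harmonic frequencies too; the class is one in which one molecule becomes two; each reaction energy is the difference between the separate, relaxed molecules of the two sides: what the product side has, less what the reactant side has; each species counts as an ideal gas at 1 atm, 298.15 K. A correction of -15.6 kcal/mol leads from this step's reaction energy of 19.2 kcal/mol in electronic energy to 3.6 kcal/mol in free energy. One molecule ends as two, so vibration has turned into free motion: the entropy term alone comes to -13.2 kcal/mol; beside the entropy term stands -2.4 kcal/mol of zero-point energy and thermal enthalpy. Whatever the class, over 8,144 computed steps in which one molecule becomes two, the largest with 24 non-hydrogen atoms, around a median of -15.1 kcal/mol, four in five of the corrections lie from -17.1 kcal/mol to -13.3 kcal/mol; so a step of no known class is estimated by its electronic reaction energy less 15.1 kcal/mol, with 2.0 kcal/mol as the margin. That margin comes from the steps counted, most of which lose a small molecule, and does not hold for every class: many steps that split a molecule take off about 18 kcal/mol. In this class by itself 242 steps are counted: a median correction of -15.6 kcal/mol, with four in five from -17.3 kcal/mol to -14.8 kcal/mol; this step's own correction lies inside that range. Knowing the class sharpens the estimate: take 15.6 kcal/mol off the electronic reaction energy of a further step to reach the one in free energy, margin 1.7 kcal/mol, that range's farthest reach from its median; neither margin says how accurate a reaction energy is at this level: each measures the spread of the correction. The coarser rule, worked on this step, gives 4.1 kcal/mol where the calculation has 3.6 kcal/mol: 0.5 kcal/mol apart, inside the coarser rule's margin of 2.0 kcal/mol. The class's rule on this step: 19.2 kcal/mol less 15.6 kcal/mol gives 3.6 kcal/mol, which is the computed value to the tenth; the nearer estimate is the class's.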